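`C1[C@H]2C[C@@H:5]1[CH2:1][O:4]2`

Which bonds have to be made and broken among C1, H1, O4 and C5 can be read off the drawing: `C1[C@H]2C[C@@H:5]1[CH2:1][O:4]2>>C1C([O+:4]=[CH-:1])C[CH2:5]1`. A carbon-hydrogen bond forms, a carbon-carbon bond breaks, a carbon-hydrogen bond breaks and a carbon-oxygen single bond becomes a double bond: this pattern the step shares with the other members of its class, steps that start from one molecule, all from two public data sets, all recomputed at one level. For the class it counts which bonds change and which of them share an atom, nothing else in the molecule; no member has more than 10 non-hydrogen atoms.

The reactant is a bridged bicycle with six ring atoms, five carbons and one oxygen. Its two bridgeheads are C5 and an unlabelled carbon, each bearing one hydrogen. Three bridges join them: two single methylene carbons and a two-atom bridge made of C1 and O4. The bridgeheads and the two methylene carbons make up a four-membered carbon ring. C1 is a methylene carbon bearing H1 and one further hydrogen, and it is bonded to C5 and O4. O4 is an ether oxygen, bonded to C1 and the unlabelled bridgehead. The reactant carries no formal charges.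

C1 takes part in three of the four changes. C1-H1 breaks, and C5-H1 forms. C5-C1 breaks, which opens the two-atom bridge at its C5 end. O4-C1 rises to a double bond.

The product is a cyclobutane in which C5 has become a methylene carbon, with the former H1 as its new hydrogen. The new O4-C1 double bond stands on the unlabelled ring carbon. O4 bears a formal positive charge, and C1 bears one hydrogen and a formal negative charge.

One level throughout, B3LYP-D3(BJ)/def2-SVP, geometries and harmonic frequencies included; 298.15 K, an ideal gas at 1 atm; in this class one molecule passes through the saddle point; each barrier is taken from the minimum at the reactant end of the path. The Gibbs free energy of activation is the electronic barrier plus the changes in zero-point energy and thermal enthalpy, plus the entropy term, which is minus the temperature times the change in entropy. For this step the calculation gives 88.6 kcal/mol in electronic energy and 83.7 kcal/mol in free energy: its correction is -4.9 kcal/mol. -0.4 kcal/mol is the entropy term by itself: translation and nearly all rotation of the single molecule carry through to the saddle point unchanged. 199 of this class's steps give a median correction of -4.2 kcal/mol; their middle four fifths span -6.1 kcal/mol to -3.2 kcal/mol; the step told here lies inside that range. For a further step of the class: its electronic barrier less 4.2 kcal/mol, margin 1.9 kcal/mol: enough in at least four of five counted steps. What the median correction gives here, 84.4 kcal/mol, misses the computed 83.7 kcal/mol by 0.7 kcal/mol: inside the margin.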